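Question: in `C=[C:5](C)[CH:3]=O.C[C:2](N)=[O:4]>>C=[C:5](C)[C@:2](C)(N)[O:4][CH:3]=O`, which bonds have to be made and broken, what sits at the reacting atoms, and how far is the barrier of the step corrected? C2-C5 and O4-C3 have to be made, C5-C3 has to be broken, and C2-O4 drops to a single bond. In this step, as in every member of its class, a carbon-carbon bond forms, a carbon-oxygen bond forms, a carbon-carbon bond breaks and a carbon-oxygen double bond becomes a single bond; the members are steps that start from two molecules, all from a public data set and recomputed here. For the class it counts which bonds change and which of them share an atom, nothing else in the molecules; no member has more than 10 non-hydrogen atoms. The aldehyde `C=[C:5](C)[CH:3]=O` supplies two of the reacting atoms: C5 carries a methylene end through a double bond, a methyl group and the formyl carbon C3, and C3 carries one hydrogen and a doubly bonded oxygen. The amide `C[C:2](N)=[O:4]` supplies the other two: C2 carries a methyl group, an amino group and O4, which is doubly bonded to it. At the saddle point C2, C5, C3 and O4 form a ring of four atoms. The product `C=[C:5](C)[C@:2](C)(N)[O:4][CH:3]=O` is a formate ester: O4 now bridges C2 and C3, and C3 bears its hydrogen, its doubly bonded oxygen and O4. C2 is a stereocentre as drawn, bearing the methyl group, the amino group, O4 and C5. C5 now bears the methylene end, its methyl group and C2. The two barriers told here count from the separated molecules; in this class two molecules meet at the saddle point; all at B3LYP-D3(BJ)/def2-SVP, geometries and harmonic frequencies too, as ideal gases at 298.15 K and 1 atm each. To reach a free energy of activation the electronic barrier is corrected for zero-point energy, for thermal enthalpy and, through minus the temperature times its change, for entropy. In electronic energy the barrier is 60.1 kcal/mol, in free energy 75.4 kcal/mol: this step's correction comes to +15.3 kcal/mol. Taken alone the entropy term amounts to +15.5 kcal/mol; joining two freely moving molecules into one unit at the saddle point trades translation and rotation for vibration. 72 steps of the class are counted: their median correction is +13.2 kcal/mol, and four of five run from +11.1 kcal/mol to +15.2 kcal/mol; this step's correction lies over that range. The rule to carry over: electronic barrier plus 13.2 kcal/mol gives the barrier in free energy, within 2.1 kcal/mol for at least four in five counted steps. For this step the sum is 73.3 kcal/mol, the computed barrier 75.4 kcal/mol: a gap of 2.1 kcal/mol, inside the margin; the margin is the longer of that range's two sides from the median, so a step beyond the end nearer the median can still lie inside it.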